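In `c1ccc(C[C:5]([CH2:9][O:8][CH:7]=[CH2:4])=[CH2:3])cc1` the one substituent on the reacting atoms is a benzyl group, and it stands on C5. Its methylene carbon links C5 to the benzene ring, and none of the ring's bonds changes in this reaction. C5 is the central carbon of a three-carbon unit. On one side it is doubly bonded to C3, a bare methylene end that carries two hydrogens and nothing else. On the other side it is singly bonded to C9, a methylene carbon that carries the ether oxygen O8. The other neighbour of O8 is C7, a carbon with one hydrogen, and C7 is doubly bonded to C4, a second bare methylene end. So the molecule is an ether with a vinyl group on one side of the oxygen and a benzyl-bearing alkene unit on the other.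

The two bare ends are the atoms that join: C4-C3 forms, a new carbon-carbon bond. At the far side of the chain, O8-C9 breaks. In the same step C7-O8 rises to a double bond, C9-C5 rises to a double bond, C4-C7 drops to a single bond and C5-C3 drops to a single bond. At the transition state the reacting atoms form a ring of six atoms, running C3, C5, C9, O8, C7, C4 and back to C3, and its shape is a boat.

The product is `c1ccc(C[C:5](=[CH2:9])[CH2:3][CH2:4][CH:7]=[O:8])cc1`, an open-chain aldehyde. O8 is now the carbonyl oxygen and C7 the aldehyde carbon, still with its one hydrogen. C4 and C3 are two methylene groups in a row, and they connect C7 to C5. The benzyl group stays on C5, which now also bears C9 as the methylene end of an alkene.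

For this reaction's class there is a card, counted over 54 reactions that we computed ourselves; as drawn, each is a Claisen-type [3,3]-sigmatropic rearrangement of an allyl vinyl or allyl aryl ether, sulfide or amine, and each has a path that joins its two ends; all of them are computed here along the path that passes through a boat-shaped saddle point, and start from a 5-substituted allyl vinyl ether. The level is ωB97M-V/def2-TZVP//B3LYP-D3(BJ)/def2-SVP in the gas phase, the energies are electronic, and a barrier counts from the minimum at the reactant end of the path. The card's barriers have a median of 35.9 kcal/mol; eight of ten lie between 33.5 kcal/mol and 37.6 kcal/mol. How far such an estimate carries, the members show: left out in turn and given the median of the others, they are missed by 1.3 kcal/mol on the mean; for 83% of them the estimate lies within two kcal/mol. For this reaction the estimate, the median of the other members, is 35.8 kcal/mol. Its calculated barrier is 36.8 kcal/mol. This barrier lies inside the span in which eight of ten of the card's barriers lie. The estimate is 1.0 kcal/mol too low; this miss is about as large as the card's mean error, 1.3 kcal/mol. At the saddle point, C4-C3: between 2.31 Å and 2.43 Å in eight of ten of the card's reactions, 2.38 Å by the card's estimate, 2.39 Å in the calculation; O8-C9: between 1.87 Å and 1.97 Å in eight of ten of the card's reactions, 1.94 Å by the card's estimate, 1.95 Å in the calculation. As judged by how far its bonds have changed, the saddle point is central.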